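Look at which groups sit on the reacting carbons in `CC[C:1](C)=[C:7]=O.CC(C)[CH:3]=[C:6]=O>>CC[C@:1]1(C)[C:7](=O)[C@H:3](C(C)C)[C:6]1=O`. The step drawn here, read from left to right, is a [2+2] cycloaddition of two ketenes to a cyclobutane-1,3-dione. What does each molecule carry? In `CC[C:1](C)=[C:7]=O`, C1 bears an ethyl group and a methyl group, with no hydrogen, and a double bond joins it to C7, the carbon that bears the oxygen. In `CC(C)[CH:3]=[C:6]=O`, C3 bears an isopropyl group and one hydrogen, and a double bond joins it to C6, the carbon that bears the oxygen of this molecule. Which bonds change between the labelled atoms? Two bonds form between the molecules: C1-C6 joins the alkyl-bearing carbon of one molecule to the oxygen-bearing carbon of the other, and C7-C3 joins the oxygen-bearing carbon C7 to the alkyl-bearing carbon C3. C1-C7 drops to a single bond, and C3-C6 drops to a single bond. What is new in `CC[C@:1]1(C)[C:7](=O)[C@H:3](C(C)C)[C:6]1=O`? A four-membered ring of carbons runs C1, C7, C3, C6, with a carbonyl group at C7 and at C6, and C1 and C3 are drawn as stereocentres. Counted from the separated molecules: electronic energies, gas phase, geometries from B3LYP-D3(BJ)/def2-SVP throughout. -1.4 kcal/mol: by so much this step's barrier moves from M06-2X/def2-TZVP, 16.8 kcal/mol, to ωB97M-V/def2-TZVP, 15.4 kcal/mol. Eight of ten of the 50 steps of its class computed alike show a move between -1.4 kcal/mol and +0.1 kcal/mol, with a median of -0.5 kcal/mol: this step lies at the lower edge of that span. A small median move, -0.5 kcal/mol: the allowance is what to mind; take the barrier at M06-2X/def2-TZVP of a next step computed alike and add the median of its class; the barrier at ωB97M-V/def2-TZVP should lie within 0.9 kcal/mol of that: in the class itself that held for eight of ten or more of the steps. This step's own barriers, 16.8 kcal/mol at M06-2X/def2-TZVP and 15.4 kcal/mol at ωB97M-V/def2-TZVP, differ by 1.4 kcal/mol; once the median is added the distance is 0.9 kcal/mol (the sum: 16.3 kcal/mol): within the allowance. The 50 steps counted include this step.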